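The bonds at stake appear in this step: `[RhH:4]<-1(<-[CH:5](=[CH2:1]1)[C@@H](O)c1cc(O)c(OCc2ccccc2)cc1)(<-[C-]#[O+])(<-[P](C(C)(C)C)(C(C)(C)C)C(C)(C)C)<-[C-:3]#[O+]>>[Rh:4](<-[C-:3]#[O+])(<-[P](C(C)(C)C)(C(C)(C)C)C(C)(C)C)(<-[C-]#[O+])[C@H:5]([CH3:1])[C@@H](O)c1cc(c(cc1)OCc1ccccc1)O`. As drawn, C1-H4 forms, and Rh4-H4 and Rh4-C1 break. In kind, the step is an insertion of an alkene into a rhodium-hydrogen bond that gives the branched alkyl. An arrow marks a ligand atom that lends electrons to the metal, and arrows from neighbouring carbons stand for one side-on hold. The structures and energies were produced by a neural network potential, OrbMol v2. At the start Rh4 holds tri-tert-butylphosphine and two carbon monoxide ligands, alongside H4 and the alkene C5-C1 held side-on. C1 is the terminal carbon of that alkene, and C5 carries a carbon bearing a hydroxyl group and a six-membered aromatic ring, which in turn holds a second hydroxyl group and a benzyloxy group on neighbouring ring carbons. The alkene starts turned across the bond from Rh4 to H4 and must line up on the way. One arrangement of the ligands was computed.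

A forecaster, given the drawing, the type of step and a note on the start and no number, first judged the start a crowded hydride and reasoned that much of the barrier lay in turning the alkene until C1 sat beside H4, at the price of some electron return from the metal. The forecaster held hydride transfer to a bound alkene to be easy in itself, yet here H4 went to the terminal carbon while rhodium stayed on C5, whose branched group had to press toward the tert-butyl groups, and this branched path was judged harder than the linear one. A hydroxyl contact, the forecaster thought, might help a little without cancelling that strain. For the saddle point the forecaster pictured a four-centred arrangement, early to middling, with H4 still tight on rhodium and stretched only a little, and the contact between C1 and H4 still long. The product appeared as an electron-poor secondary alkyl with a site open, perhaps filled by a contact from a carbon-hydrogen bond or from the hydroxyl group. Weighing the lost alkene hold against a strong new carbon-hydrogen bond, some relief of crowding and the strain of the branch, the forecaster settled on a mildly downhill step.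

OrbMol v2 was fitted to ωB97M-V/def2-TZVPD; a small network trained at that level on similar steps corrected its electronic energies. The energies come first, then the geometry. Gas-phase electronic energy is meant, measured from the starting form. The step requires a climb of 14.7 kcal/mol to the saddle point. One initial conformer stands behind the barrier. The step ends 4.6 kcal/mol below its start, which leaves a return barrier of 19.3 kcal/mol. The electronic energies include no zero-point energy, and a hydrogen moves in this step. On the barrier the forecaster named 13.0 kcal/mol, which is 1.7 kcal/mol too low. The guess for the end minus the start, -3.0 kcal/mol, came out 1.6 kcal/mol too high.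

The geometry follows the hydrogen on its way between the metal and carbon. Rh4-H4 runs from 1.54 Å at the outset to 1.62 Å at the top, and C1-H4 is 1.51 Å at the top and 1.09 Å at the finish. Rh4-C1 measures 2.25 Å at the top, and Rh4-C5 is 2.16 Å at the top. C5-C1 measures 1.43 Å at the top, against 1.39 Å at the outset and 1.54 Å at the finish. The angle C5-Rh4-H4 is 73° at the top, and at the top the angle Rh4-H4-C1 comes to 92°. Rh4-C3 reads 1.97 Å at the top, against 1.93 Å at the outset and 1.86 Å at the finish. The guess for C1-H4 in the transition structure, 1.65 Å, proved 0.14 Å too long. The guess for Rh4-H4 in the transition structure, 1.67 Å, proved 0.05 Å too long.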